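The bonds to be made and broken can be read from the drawn reaction, `C[CH2:8][C@H:2](CC(F)F)[N+:4](C)(C)[O-:9]>>C/[CH:8]=[CH:2]/CC(F)F.C[N:4](C)[OH:9]`. H8-O9 forms, H8-C8 breaks and C2-N4 breaks. C8-C2 rises to a double bond.

The reactant carries a positive formal charge on N4 and a negative one on O9. N4 holds two methyl groups besides O9 and C2. C2 also bears a difluoroethyl group, and its neighbour C8 bears H8 and a methyl group. Two molecules stand on the right: the alkene `C/[CH:8]=[CH:2]/CC(F)F`, with C8 and C2 as its double-bonded carbons, and `C[N:4](C)[OH:9]`, in which O9 carries the former H8 and N4 is neutral.

As drawn, from left to right, this step is a Cope elimination.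

At which level do the structures stand? The saddle point and the minima on both sides were optimised at B3LYP-D3(BJ)/def2-SVP, and each other level here is a single point on those geometries.

What does the climb from the reactant cost at the level of the geometry, and what separates the two sides of the step? Energies are given in electronic energy at B3LYP-D3(BJ)/def2-SVP in the gas phase and a barrier is counted from the reactant at its lowest located minimum, unless something else is named. The calculation gives the step a barrier of 18.7 kcal/mol at B3LYP-D3(BJ)/def2-SVP in the gas phase, in electronic energy, above the reactant at its lowest located minimum. For the step as a whole it has a reaction energy of 4.7 kcal/mol at B3LYP-D3(BJ)/def2-SVP in the gas phase, in electronic energy, between the separate, relaxed molecules of the two sides.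

What does M06-2X/def2-TZVP make of these structures? A single point on each of them leads to a barrier of 27.7 kcal/mol at M06-2X/def2-TZVP//B3LYP-D3(BJ)/def2-SVP in the gas phase, in electronic energy, above the reactant at its lowest located minimum. The step as a whole comes out with a reaction energy of 3.9 kcal/mol at M06-2X/def2-TZVP//B3LYP-D3(BJ)/def2-SVP in the gas phase, in electronic energy, between the separate, relaxed molecules of the two sides. Going from B3LYP-D3(BJ)/def2-SVP to M06-2X/def2-TZVP//B3LYP-D3(BJ)/def2-SVP, in electronic energy in the gas phase, raises the barrier, counted from the reactant at its lowest located minimum, by 9.0 kcal/mol.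

And PBE0-D3(BJ)/def2-SVP, taken on the structures once again? Here the climb comes out as a barrier of 19.5 kcal/mol at PBE0-D3(BJ)/def2-SVP//B3LYP-D3(BJ)/def2-SVP in the gas phase, in electronic energy, above the reactant at its lowest located minimum. For the step as a whole, the single points yield a reaction energy of 7.6 kcal/mol at PBE0-D3(BJ)/def2-SVP//B3LYP-D3(BJ)/def2-SVP in the gas phase, in electronic energy, between the separate, relaxed molecules of the two sides. Going from B3LYP-D3(BJ)/def2-SVP to PBE0-D3(BJ)/def2-SVP//B3LYP-D3(BJ)/def2-SVP, in electronic energy in the gas phase, moves the barrier, counted from the reactant at its lowest located minimum, by 0.8 kcal/mol: the two values count as about the same.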